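`CO[CH2:8][CH2:9][S@:6](C)=[O:7]`

C8 carries a methoxy group and C9 carries the sulfinyl sulfur S6 in the step `CO[CH2:8][CH2:9][S@:6](C)=[O:7]>>CO[CH:8]=[CH2:9].C[S:6][OH:7]`. As drawn, from left to right, this step is a sulfoxide syn elimination. The reactant is a methyl sulfoxide with a two-carbon chain, in which C8 and C9 are each a methylene: besides its methoxy group, C8 bears H8 and one further hydrogen, and C9 bears two hydrogens beside S6. S6 is a stereocentre as drawn, with a methyl group, the oxygen O7 and C9 around it. The product side holds two separate molecules: methyl vinyl ether and methanesulfenic acid, in which O7 carries the former H8. H8 passes from C8 to O7: H8-O7 is the new bond, and H8-C8 is lost. C9-S6 breaks, which parts the carbon chain from the sulfur. S6-O7 drops to a single bond, C8-C9 rises to a double bond, and the methoxy group stands on an alkene carbon in the product.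

The comparison is of electronic energies in the gas phase; reaction energies are differences between the separate, relaxed molecules of the two sides; only the level of the energy changes: the geometries are those of B3LYP-D3(BJ)/def2-SVP. For this step the calculation gives a reaction energy of 6.1 kcal/mol at B3LYP-D3(BJ)/def2-SVP and of 13.4 kcal/mol at B3LYP-D3(BJ)/def2-TZVP: a shift of +7.3 kcal/mol. Over 87 counted steps of this class, shifts run from +2.9 kcal/mol to +6.2 kcal/mol in eight cases of ten, with a median of +5.3 kcal/mol; this step is among those counted and lies over that span. On a further step of the class, the class's rule gives its reaction energy at B3LYP-D3(BJ)/def2-TZVP as the one at B3LYP-D3(BJ)/def2-SVP plus 5.3 kcal/mol, give or take 2.4 kcal/mol, as far as that span reaches from the median; that margin is on the change of level alone. Applied to this step, the rule turns 6.1 kcal/mol into 11.4 kcal/mol (plus 5.3 kcal/mol); the value computed at B3LYP-D3(BJ)/def2-TZVP is 13.4 kcal/mol; the difference, 2.0 kcal/mol, is inside the margin; since the margin is the span's longer side, a step beyond the end nearer the median can still lie inside it.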